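Student: If I swap the methyl group on the carbonyl carbon for a hydroxy group, what happens to this hydrogen-releasing step with the peroxide?

Tutor: Read the two reactions as drawn. The methyl member is `C[CH:8]=O.O[OH:1]>>C[C:8](=O)[O:1]O.[H][H]`, and the hydroxy member is `O=[CH:8]O.O[OH:1]>>O=[C:8](O)[O:1]O.[H][H]`. In both, C8 is a carbonyl carbon that carries H8, and the peroxide `O[OH:1]` brings O1 with H1 on it. Four bonds change. C8-H8 breaks and O1-H1 breaks; C8-O1 forms and H8-H1 forms. The four reacting atoms form a ring of four atoms at the transition state. The varied group sits directly on C8, an atom that gives up one bond and takes on another. The carbonyl oxygen on C8 and the second oxygen on O1 are the same in both members.

That leaves several questions. How high is each barrier? Which distances in the four-membered ring respond to the change? What charge sits on each reacting atom?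

For the energies, the level is B3LYP-D3/TZVP in the gas phase and the energies are given in electronic energy, unless something else is named; a barrier is counted from the separate reactants, each as the data set optimised it on its own. The energies are the RGD1 data set's own, at B3LYP-D3/TZVP; the set assigned each saddle point to its reaction with a trained classifier and reports no path followed from any of them at a DFT level; bond orders and charges are ours, at B3LYP-D3(BJ)/def2-SVP on the data set's geometries. On the barrier, the calculation finds that going from the methyl member to the hydroxy member raises the barrier in electronic energy at B3LYP-D3/TZVP in the gas phase (above the separate reactants, each as the data set optimised it on its own) by 12.1 kcal/mol, from 57.0 kcal/mol to 69.1 kcal/mol. The products are next: the reaction energy in electronic energy at B3LYP-D3/TZVP in the gas phase (between the molecules of the two sides, each as the data set optimised it on its own) for the hydroxy member, 2.0 kcal/mol, is higher than that for the methyl member, -5.9 kcal/mol.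

Now the two saddle points, bond by bond. A note on terms: bond orders are Wiberg bond orders in the IAO basis and charges are IAO charges, at B3LYP-D3(BJ)/def2-SVP on the data set's geometries. The group stands on C8. The bond to ask about next is the new one at that carbon: C8-O1 at the transition state of the methyl member, 1.88 Å, is longer than that bond at the transition state of the hydroxy member, 1.70 Å. On the peroxide side of the ring, O1-H1 at the transition state of the methyl member, 1.32 Å, is longer than that bond at the transition state of the hydroxy member, 1.26 Å. For the two hydrogens that become the hydrogen molecule, H8-H1 at the transition state of the methyl member, 0.95 Å, is shorter than that bond at the transition state of the hydroxy member, 0.99 Å.

How far has each bond come in each picture? In the optimised saddle point, at the transition state of the methyl member, C8-H8 is further along than C8-O1, and C8-H8 and O1-H1 are about equally far along at the transition state of the methyl member. Also, at the transition state of the methyl member, H8-H1 is less advanced than C8-H8. Turning to the other member, at the transition state of the hydroxy member, C8-H8 and O1-H1 are about equally far along, and at the transition state of the hydroxy member, H8-H1 is less advanced than C8-H8. As for the position of the saddle point between the two sides, the transition state is central in both members.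

Then the charges, atom by atom around the ring. At the substituted carbon, the charge on C8 at the transition state of the methyl member, 0.46 e, is more negative than that at the transition state of the hydroxy member, 0.58 e. At the incoming oxygen, the charge on O1 at the transition state of the methyl member, -0.35 e, is more negative than that at the transition state of the hydroxy member, -0.28 e. For the hydrogen on carbon, the charge on H8 at the transition state of the hydroxy member, -0.08 e, is more positive than that at the transition state of the methyl member, -0.11 e; for the hydrogen on oxygen, the charge on H1 at the transition state of the methyl member, 0.23 e, is more negative than that at the transition state of the hydroxy member, 0.26 e.

One bond remains, the one that C8 gives up: C8-H8 at the transition state of the methyl member, 1.59 Å, is longer than that bond at the transition state of the hydroxy member, 1.49 Å. How does that distance go with the barrier in this pair?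

In this pair the lower barrier in electronic energy at B3LYP-D3/TZVP in the gas phase goes with the longer C8-H8 distance at the transition state.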